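`C/[CH:9]=[CH:6]/[CH2:4][O:8]/[CH:1]=[CH:3]/CC#N>>C[C@@H:9]([CH:6]=[CH2:4])[C@@H:3](CC#N)[CH:1]=[O:8]`

`C/[CH:9]=[CH:6]/[CH2:4][O:8]/[CH:1]=[CH:3]/C1CC1>>C[C@@H:9]([CH:6]=[CH2:4])[C@@H:3](C1CC1)[CH:1]=[O:8]`

The pair shown is made of two reactions of a single class: each time, from left to right as drawn, a Claisen-type [3,3]-sigmatropic rearrangement of an allyl vinyl or allyl aryl ether, sulfide or amine.

The cyanomethyl member has a cyanomethyl group on C3 where the cyclopropyl member has a cyclopropyl group, and that is the single change between the two structures. On the left-hand side of each reaction stands one open-chain ether. O8 is bonded to C4 and to C1. C4 is a methylene carbon bonded to C6, C6 is double-bonded to C9, and C9 carries a methyl group. C1 is double-bonded to C3. On the right-hand side stands one aldehyde, with C1 as its carbonyl carbon and a terminal alkene at C6 and C4. The new bond on the right-hand side is C3-C9, and O8-C4 is lost. C1-O8 rises to a double bond and C4-C6 rises to a double bond, while C3-C1 drops to a single bond and C6-C9 drops to a single bond. In both members the changed group sits directly on C3, an atom whose bonds change. On the left-hand side, that carbon is an alkene carbon attached to C1 by the double bond. On the right-hand side, it is a saturated carbon bonded to both C1 and C9.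

Structures are not part of the comparison: reactants and products are those of B3LYP-D3(BJ)/def2-SVP, and so are the harmonic frequencies; lower means further towards the negative; at 1.0 kcal/mol or less apart, two reaction energies are too close to call; what is compared throughout is the reaction energy at B3LYP-D3(BJ)/def2-SVP in the gas phase; one definition serves both members: right-hand side less left-hand side, taken between the reactant and the product, each at its lowest located minimum; in the free energies the temperature is 298.15 K and each molecule is an ideal gas at 1 atm.

The reaction energies in electronic energy are -15.0 kcal/mol (the cyanomethyl member) and -14.7 kcal/mol (the cyclopropyl member); with a difference of 0.3 kcal/mol no lower member is named.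

The cyanomethyl member has a reaction energy of -14.9 kcal/mol in free energy, the cyclopropyl member one of -13.4 kcal/mol; the difference comes to 1.5 kcal/mol, and the lower value belongs to the cyanomethyl member.

Subtracting the cyanomethyl member's reaction energy from the cyclopropyl member's gives the energy of a formal exchange: the cyclopropyl member's reaction forwards, the cyanomethyl member's backwards.

The shifts from electronic energy to free energy are +0.1 kcal/mol (the cyanomethyl member) and +1.3 kcal/mol (the cyclopropyl member); the difference was +0.3 kcal/mol and becomes +1.5 kcal/mol: a change of 1.2 kcal/mol.

In this class, where 1,477 pairs of 1,515 reactions are counted, a reaction energy shifts by 0.7 kcal/mol in the median, a difference by 0.6 kcal/mol (sizes only); eight in ten differences change by 1.2 kcal/mol at most; 1,083 pairs can be ranked in electronic energy, and in free energy the ranking is unchanged in 939, reversed in none and lost, as too close, in 144; the pairs counted for the class include this pair.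

In the case of one more pair from this class, the difference in free energy can be put equal to the one in electronic energy, a rule that is off by 1.2 kcal/mol or less eight times out of ten; the ranking is kept in 939 of 1,083 ranked pairs; one reaction energy alone shifts by 0.7 kcal/mol in the median, more than the 0.6 kcal/mol of a difference but short of double; what is measured is the change of the kind of energy, not the error of the harmonic treatment.

For this pair the rule is off by 1.2 kcal/mol, a miss within the 1.2 kcal/mol that covers eight pairs in ten; and a ranking is possible in free energy (the cyanomethyl member lower) but not in electronic energy.

How often such an estimate holds was counted on some computed cases of the class; for further cases it may hold less often.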